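`CC(C)(C)/[CH:5]=[O+:8]/[BH3-:6]`

Start at the carbon: C5 carries a tert-butyl group, one hydrogen of its own and a double bond to O8. O8 has one further neighbour, B6, and B6 carries three hydrogens, one of them named H6. The reaction as drawn is `CC(C)(C)/[CH:5]=[O+:8]/[BH3-:6]>>CC(C)(C)[CH2:5][O:8][BH2:6]`. The step drawn here, read from left to right, is a hydride shift from boron to carbon in the Lewis adduct of a borane and a carbonyl compound.

On the left, O8 bears a formal plus charge and B6 a formal minus charge. The right-hand structure carries no formal charges. The carbon next to C5 is the centre of the tert-butyl group: it has three methyl groups and no hydrogen. Oxygen and boron are the only atoms in this molecule besides carbon and hydrogen, and they are the two atoms bonded to each other at the heart of the drawing.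

Now compare the two sides, as I would with any drawn scheme. H6 starts on B6 and ends on C5, so the H6-C5 bond forms and the B6-H6 bond breaks. C5-O8 drops to a single bond. The line for B6-O8 is single in both drawings. B6 and C5 are both bonded to O8, so H6 crosses from one neighbour of O8 to the other.

Next, count the neighbours on the right. C5 now has four: the tert-butyl carbon, its own hydrogen, the former H6 and O8. That makes it a carbon with two hydrogens, standing between the tert-butyl group and the oxygen. B6 now has three neighbours: two hydrogens and O8. O8 has two neighbours on both sides of the arrow, C5 and B6.

The carbonyl group of the left-hand structure is gone on the right. No bond of the tert-butyl group changes, and it stays on C5 throughout. Nothing enters and nothing leaves: one molecule goes in, one molecule comes out, and every atom is still there. The whole event is confined to H6 and the three atoms C5, O8 and B6.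

Energies are electronic, at B3LYP-D3(BJ)/def2-SVP in the gas phase, counted from the minimum at the reactant end of the path; how far a bond has come means the share made of its change in Wiberg bond order between the path's two ends. The barrier comes to 15.3 kcal/mol, the reaction energy to -37.4 kcal/mol. The saddle point in numbers: H6-C5 2.09 Å (bond order 0.06) and B6-H6 1.24 Å (bond order 0.88). At the saddle point the two forming and breaking bonds have come 6% of their way on the mean; its class, 85 steps computed alike, has a median of 10%, with eight of ten from 4% to 14%: this step lies inside that span. Up to a reaction energy of -37.5 kcal/mol, their median, these steps make up the more downhill half, with saddle points at a median of 12%; the other half at 10%: 2 points apart, the more downhill half the further along, but step by step the tie is weak (a correlation of -0.16 between reaction energy and progress; short of -0.50): in this class the two halves do not part clearly; this step is of the less downhill half. Three classes, computed alike and ordered by their median reaction energies, each with that median and, behind it, the median of how far the bonds have come at its saddle points: this step's class, 85 steps: -37.5 kcal/mol, 10%; a transfer of two hydrogens from an amine borane to an imine, 53 steps: -19.8 kcal/mol, 38%; a [1,5]-sigmatropic shift of a silyl group around a cyclopentadiene ring, 209 steps: +1.8 kcal/mol, 51%. Eight of ten or more of the steps of this step's class keep within 6 points of its median; allow for as much on a next step of the class.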